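Let us start with the bonds: in `CC(=O)c1cc[n:6][c:7]([N:2]=[N+:9]=[N-:1])c1>>CC(=O)c1cc[n:6]2[c:7](c1)[n:2][n:9][n:1]2` one bond has to be made, N6-N1, and the drawing marks none that has to break. Two further bonds stay on our board, C7-N2 and N9-N1. Bond orders are Wiberg bond orders in the IAO basis. In the calculation the order of C7-N2 goes up and the order of N9-N1 goes down, and each of these two atom pairs stays bonded from one end of the path to the other.

Now let us read the left-hand structure slowly. We have a six-membered pyridine ring with an acetyl group on it. The ring nitrogen is N6. Its neighbour in the ring, C7, carries the azide chain, and that chain runs N2, N9, N1. N2 is the atom bonded to C7, N9 is the middle atom with the formal plus charge, and N1 is the end atom with the formal minus charge. On the right, N1 is bonded to N6, so the end of the chain is tied back to the ring nitrogen. The drawn product holds a five-membered ring fused to the six-membered ring. The atoms of that new ring are N6, C7, N2, N9 and N1. No atom leaves and none arrives, so the two structures are isomers.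

The step drawn here, read from left to right, is an azide-tetrazole ring closure.

What do we want to know? How high is the climb to the transition state? Where along the stretch of bond change does that transition state lie? How far apart are N6 and N1 there, and how much bond order lies between them? Does the path pass through an intermediate, or does it have a single stage? And where does the right-hand end stand against the left-hand end?

Let us take the shape of the path to start with. The path has a single stage.

For the energies we need a convention. Barriers are counted from the minimum at the reactant end of the path; unless something else is named they are given in electronic energy, in the gas phase, at B3LYP-D3(BJ)/def2-SVP.

Next comes the position of the saddle point. The transition state comes at 47% of the stretch of the path in which the bonds change, and judged by how far the bond changes have come, the transition state is early.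

Now we look at the two atoms we are watching, N6 and N1, at the top of the climb. 47% into the stretch of the path in which the bonds change, the electronic energy at B3LYP-D3(BJ)/def2-SVP in the gas phase stands at 20.6 kcal/mol above the minimum at the reactant end of the path; N6-N1 is 1.98 Å long (bond order 0.45).

For the climb as a whole, the calculation gives a 20.6 kcal/mol barrier in electronic energy above the minimum at the reactant end of the path at B3LYP-D3(BJ)/def2-SVP in the gas phase, next to a 20.1 kcal/mol barrier in electronic energy above the minimum at the reactant end of the path at ωB97M-V/def2-TZVP//B3LYP-D3(BJ)/def2-SVP in the gas phase.

We stay with the new bond. Where along the stretch does N6-N1 reach the midpoint of its change? N6-N1 is half changed at 60% of the stretch of the path in which the bonds change.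

Past the top of the climb, we look again at the gap between N6 and N1. 74% into the stretch of the path in which the bonds change, the electronic energy at B3LYP-D3(BJ)/def2-SVP in the gas phase stands at 16.2 kcal/mol above the minimum at the reactant end of the path; N6-N1 is 1.69 Å long (bond order 0.80). At 74% of that stretch the path is not yet at its end: the energy there lies 15.8 kcal/mol above the minimum at the product end of the path. Across the path, the calculation finds a reaction energy in electronic energy between the minima at the two ends of the path at B3LYP-D3(BJ)/def2-SVP in the gas phase that comes to 0.4 kcal/mol. With the geometries unchanged, a better level, ωB97M-V/def2-TZVP, gives this step a reaction energy of -5.2 kcal/mol. In electronic energy the step is therefore downhill, not uphill.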